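`CC(C)/[CH:2]=[S+:1]/[O-:3].Brc1ccc([CH:9]=[CH2:7])cc1>>CC(C)[C@H:2]1[S:1][O:3][C@@H:9](c2ccc(Br)cc2)[CH2:7]1`

`CC(C)/[CH:2]=[S+:1]/[O-:3].C1CC([CH:9]=[CH2:7])C1>>CC(C)[C@@H:2]1[S:1][O:3][C@H:9](C2CCC2)[CH2:7]1`

Taken from left to right as drawn, the one reaction is a 1,3-dipolar cycloaddition of a sulfine (a thiocarbonyl oxide) to an alkene and so is the other.

The single change between the two reactions is the group on C9: a 4-bromophenyl group in the 4-bromophenyl member, a cyclobutyl group in the cyclobutyl member. On the left-hand side of each reaction stand two separate molecules. One is the sulfine, the same in both members, in which C2 bears an isopropyl group and a hydrogen and is doubly bonded to S1; S1, with a positive formal charge, is also bonded to O3, with a negative one. The other is the alkene, with C9 doubly bonded to the terminal methylene carbon C7. On the right-hand side stands one molecule with no formal charges and a five-membered ring, running C2, S1, O3, C9, C7 and back to C2. Two bonds are new on that side: C2-C7 forms between the sulfine carbon and the methylene end of the alkene, and O3-C9 forms between the sulfine oxygen and the substituted alkene carbon. C2-S1 drops to a single bond, and C7-C9 drops to a single bond. The varied group sits directly on C9, one of the atoms whose bonds change: on an alkene carbon on the left, on the ring carbon bound to O3 on the right. In the 4-bromophenyl group, the bromine stands at the ring position opposite the bond to C9; the cyclobutyl group joins C9 through one carbon of its four-membered ring.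

The four numbers rest on the structures optimised at B3LYP-D3(BJ)/def2-SVP; a difference of 1.0 kcal/mol or less is too close to call; above that, the lower reaction energy is the more negative or less positive one; what is compared throughout is the electronic reaction energy in the gas phase; for both members the reaction energy is taken between the separate, relaxed molecules of the two sides, right-hand side less left-hand side.

For the reaction energy at B3LYP-D3(BJ)/def2-SVP the calculation returns -43.5 kcal/mol for the 4-bromophenyl member and -47.9 kcal/mol for the cyclobutyl member, so that the cyclobutyl member lies 4.4 kcal/mol lower.

The 4-bromophenyl member has a reaction energy of -25.2 kcal/mol at B3LYP-D3(BJ)/def2-TZVP, the cyclobutyl member one of -29.3 kcal/mol; the two differ by 4.1 kcal/mol, with the cyclobutyl member the lower.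

On paper, the cyclobutyl member's reaction forwards and the 4-bromophenyl member's backwards add up to an exchange, whose energy is the cyclobutyl member's reaction energy less the 4-bromophenyl member's.

On going from B3LYP-D3(BJ)/def2-SVP to B3LYP-D3(BJ)/def2-TZVP the reaction energy of the 4-bromophenyl member shifts by +18.3 kcal/mol, the one of the cyclobutyl member by +18.6 kcal/mol; the difference reads -4.4 kcal/mol at B3LYP-D3(BJ)/def2-SVP and -4.1 kcal/mol at B3LYP-D3(BJ)/def2-TZVP and so changes by 0.3 kcal/mol.

From 376 reactions of this class 480 pairs were formed and counted: the median sizes are 18.3 kcal/mol for the shift of a reaction energy and 0.6 kcal/mol for the change of a difference; in eight pairs out of ten the change stays at 1.5 kcal/mol or less; 374 pairs can be ranked at B3LYP-D3(BJ)/def2-SVP, and at B3LYP-D3(BJ)/def2-TZVP the ranking is unchanged in 329, reversed in 2 and lost, as too close, in 43; that count includes this pair.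

For one more pair from the class, estimate the difference at B3LYP-D3(BJ)/def2-TZVP by the one at B3LYP-D3(BJ)/def2-SVP; eight times out of ten the two lie within 1.5 kcal/mol; in 329 of the 374 ranked pairs the lower member stays the same; single reaction energies are shifted at least twice as much, 18.3 kcal/mol against 0.6 kcal/mol in the median; what is measured is the change of level, not the error of either level.

In this pair the difference changes by 0.3 kcal/mol, within the rule's 1.5 kcal/mol; the cyclobutyl member stays the lower member, at B3LYP-D3(BJ)/def2-SVP and at B3LYP-D3(BJ)/def2-TZVP.

How often such an estimate holds was counted on some computed cases of the class; for further cases it may hold less often.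

On the same geometries the more reliable ωB97M-V/def2-TZVP gives reaction energies of -35.8 kcal/mol for the 4-bromophenyl member and -39.0 kcal/mol for the cyclobutyl member.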